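`[Pd+:4]<-1([c:3]2cccc(c2)Oc2cccc3c2ccc(C(=O)NC(C)C)c3)(<-[CH2:6]=[CH2:1]1)(<-[P:2](C)(C)C)<-[P:5](C)(C)C`

The isopropyl amide on the naphthalene ring and the ether oxygen that joins this ring to the benzene ring of C3 stay the same on both sides of the step. The step is `[Pd+:4]<-1([c:3]2cccc(c2)Oc2cccc3c2ccc(C(=O)NC(C)C)c3)(<-[CH2:6]=[CH2:1]1)(<-[P:2](C)(C)C)<-[P:5](C)(C)C>>[Pd+:4]<-1(<-[P:5](C)(C)C)([CH2:1][CH2:6][c:3]21cccc(c2)Oc1cccc2c1ccc(c2)C(=O)NC(C)C)<-[P:2](C)(C)C`. The step is the shift of an aryl carbon from cationic palladium to a bound alkene. An arrow marks a ligand atom that lends electrons to the metal, and arrows from neighbouring carbons stand for one side-on hold. The origin of both geometries and energies is a neural network potential named OrbMol v2. At the start, Pd4 carries aryl carbon C3 and the alkene made of C1 and C6. The ligands on Pd4 at the start include two trimethylphosphine ligands. The whole is a singly charged cation, computed without a counterion. As drawn, C3-C6 forms, Pd4-C6 breaks and Pd4-C3 loosens. After the step, C1 and C6 form a chain from Pd4 to the benzene ring. C3 stays on Pd4 at the end in a looser hold, drawn as an arrow. This is one step of the cycle, from a complex taken as already formed. On Pd4, C3 lies opposite P2 at the start and C1 opposite P5 at the end; forms with the ligands rearranged were not examined. The alkene starts near the plane of the other ligands, so no turn from an upright form is in the barrier.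

The forecaster was given the structures, the type of step, the method and a remark on the start, but no number. The forecaster read a square-planar cation in which the aryl carbon and the alkene were already adjacent, as migration requires, and placed most of the cost in bending C3 toward C6 and weakening the metal-aryl bond. The pi system of the migrating ring and the electrophilic character of the alkene in a cation were taken to ease the shift, while the strongly donating phosphines were taken to stabilise the start, and these opposing influences led to a moderate barrier. The forecaster judged the aryloxy group in the meta position remote and only mildly withdrawing, and the naphthyl amide a spectator. The saddle point was pictured as a tight cyclic arrangement, with the distance between C3 and C6 well short of a free contact yet clearly longer than a single bond. The metal-aryl distance was thought to stretch only a little, because the ipso carbon remained bridged. The end was judged favourable, since a carbon-carbon sigma bond and a metal-alkyl bond replaced a metal-aryl bond and a pi bond, although the product was an unsaturated T-shaped cation held only by weak contact from the ipso arene or an agostic hydrogen.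

The calculation traces the step through its distances. C3-C6 passes from 2.66 Å before the step to 2.04 Å in the transition state and to 1.52 Å after the step. For C3-C6 in the transition state the guess stood at 2.05 Å, 0.01 Å too long. Pd4-C3 is 2.06 Å before the step and 2.16 Å in the transition structure. The guess of 2.13 Å for Pd4-C3 at the transition state came out 0.03 Å too short. Pd4-C6 reads 2.31 Å at the saddle, against 2.39 Å before the step and 2.70 Å after the step. At the transition state C1-C6 stands at 1.42 Å; it is 1.35 Å before the step and 1.52 Å after the step. Pd4-C1 is 2.11 Å at the saddle and 2.06 Å after the step. At the saddle point Pd4-P2 is 2.31 Å; it is 2.41 Å before the step and 2.24 Å after the step. Pd4-P5 measures 2.34 Å at the saddle point, against 2.28 Å before the step and 2.40 Å after the step. OrbMol v2 imitates ωB97M-V/def2-TZVPD, and a small network trained at this level on like steps corrected its electronic energies. The angle P2-Pd4-P5 is 96° before the step, 96° in the transition state and 100° after the step. The zero is the starting minimum, in gas-phase electronic energy. The step requires a climb of 10.2 kcal/mol to the saddle point. The barrier rests on a single starting conformer. For the barrier the guess came to 15.0 kcal/mol, 4.8 kcal/mol too high. The second minimum sits 18.3 kcal/mol below the first. For end minus start the guess stood at -13.0 kcal/mol, 5.3 kcal/mol too high. The end complex faces an activation barrier of 28.5 kcal/mol for the way back.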